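`C[Si](C)(C)[C:1]#[N+:2][O-:5].C[C:9]1=[CH:8]C1`

Two bonds have to be made. C1-C9 forms between the carbon of `C[Si](C)(C)[C:1]#[N+:2][O-:5]` that carries the trimethylsilyl group and the methyl-bearing ring carbon of `C[C:9]1=[CH:8]C1`. O5-C8 forms between the terminal oxygen and the other carbon of the ring double bond. No bond is broken outright. In the drawn structures C1-N2 drops to a double bond and C9-C8 drops to a single bond. The product `C[Si](C)(C)[C:1]1=[N:2][O:5][C@@H:8]2C[C@:9]12C` holds a new ring of five atoms, made of C1, N2, O5, C8 and C9, and it shares the C9-C8 edge with the three-membered ring that was there from the start.

The reacting atoms form a ring of five atoms at the transition state as well. That leaves several things open. Where do the atoms stand at the reactant end of the path? How high is the barrier, and where on the path does the transition state lie? Is there one stage of bond change or are there two? Where do the atoms stand at the product end?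

Two conventions come before any value. For the energies, energies are given in electronic energy at B3LYP-D3(BJ)/def2-SVP in the gas phase, unless something else is named, and a barrier is counted from the complex of the two partners. For the bonds, bond orders are Wiberg bond orders in the IAO basis.

The place to begin is the reactant end, with an eye on the two gaps that are to become bonds. In the calculation, at 2% of the stretch of the path in which the bonds change the electronic energy at B3LYP-D3(BJ)/def2-SVP in the gas phase is 10.8 kcal/mol above the complex of the two partners, with C1-C9 at 2.58 Å (bond order 0.06), O5-C8 at 2.51 Å (0.06).

The next thing to look for is the top of the profile. The computed path has a barrier of 17.6 kcal/mol in electronic energy above the complex of the two partners at B3LYP-D3(BJ)/def2-SVP in the gas phase. A single-point energy on the same geometries yields a barrier of 20.5 kcal/mol in electronic energy above the complex of the two partners at ωB97M-V/def2-TZVP//B3LYP-D3(BJ)/def2-SVP in the gas phase.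

Where along the path is that top? On the scale used for the points of the path, the transition state comes at 30% of the stretch of the path in which the bonds change. As a verdict on its character, judged by how far the bond changes have come, the transition state is early.

How many stages does the bond change have? Along the path the bonds change in one stage. For each new bond the midpoint of its change can be located: C1-C9 is half changed at 44% of the stretch of the path in which the bonds change, and O5-C8 is half changed at 53% of that stretch.

What remains is the product end. There the two contacts are to be read as ring bonds of the new five-membered ring, and the energy is to be read against the same zero as at the start. Close to the end of the path, at 98% of the stretch of the path in which the bonds change the electronic energy at B3LYP-D3(BJ)/def2-SVP in the gas phase is 38.1 kcal/mol below the complex of the two partners, with C1-C9 at 1.56 Å (bond order 0.97), O5-C8 at 1.56 Å (0.89).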